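As drawn, the step reads `FC(F)(F)[C:5](=[O:3])[O:2][CH2:8][CH2:6]CCl>>FC(F)(F)[C:5]([OH:3])=[O:2].ClC[CH:6]=[CH2:8]`. The step drawn here, read from left to right, is an ester pyrolysis (syn elimination of an acid from a carboxylic or carbonic ester). The carbonyl carbon C5 carries a trifluoromethyl group and two oxygens: O3 is the carbonyl oxygen and O2 the ester oxygen. O2 is joined to the methylene carbon C8, which bears two hydrogens and is bonded to C6. C6 holds H6, a second hydrogen and a chloromethyl group. The whole molecule, `[O:3]=[C:5]([O:2][CH2:8][CH2:6]CCl)C(F)(F)F`, is a chloropropyl ester of trifluoroacetic acid. The right-hand side holds two separate molecules: trifluoroacetic acid, `[O:2]=[C:5]([OH:3])C(F)(F)F`, and allyl chloride, `[CH2:8]=[CH:6]CCl`. H6 leaves C6 and passes to O3, so H6-C6 breaks and H6-O3 forms. C8-O2 breaks as well, and this cuts the carbon chain from the acid. C6-C8 rises to a double bond, which makes C8 the terminal methylene of the alkene and leaves the chloromethyl group on C6. Within the acid, O2-C5 rises to a double bond and C5-O3 drops to a single bond, with O3 now the hydroxyl oxygen. H6, O3, C5, O2, C8 and C6 make up the ring of six atoms at the transition state. By reaction energy is meant the difference between the separate, relaxed molecules of the two sides; only the level of the energy changes: the geometries are those of B3LYP-D3(BJ)/def2-SVP; the comparison is of electronic energies in the gas phase. From B3LYP/def2-SVP to B3LYP-D3(BJ)/def2-SVP this step's reaction energy goes from 18.5 kcal/mol to 22.4 kcal/mol; the shift is +3.9 kcal/mol. For this class (220 counted steps), the median shift is +4.8 kcal/mol, with eight of ten between +3.9 kcal/mol and +6.5 kcal/mol; this step is among those counted and lies at the lower end of that span. For a further step in this class, add 4.8 kcal/mol to its reaction energy at B3LYP/def2-SVP to estimate the one at B3LYP-D3(BJ)/def2-SVP, give or take 1.7 kcal/mol, as far as that span reaches from the median; that margin is on the change of level alone. On this step: 18.5 kcal/mol plus 4.8 kcal/mol gives 23.3 kcal/mol; at B3LYP-D3(BJ)/def2-SVP the calculation gives 22.4 kcal/mol, a gap of 0.9 kcal/mol, inside the margin.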